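`C[c:1]1[n:8][cH:6][c:9](O)[nH:5]1`

Only one bond has to go here: C1-N5 breaks, and no new bond is made. The starting material `C[c:1]1[n:8][cH:6][c:9](O)[nH:5]1` is a five-membered ring that carries a methyl group on C1 and a hydroxyl group on C9. Cutting C1-N5 opens that ring into the chain `[H]/[N:5]=[C:9](\O)[CH:6]=[N+:8]=[C-:1]C`. In the drawn product C9-N5 rises to a double bond, so N5 ends as an imine nitrogen that still holds its hydrogen. C6-C9 drops to a single bond. C6-N8 rises to a double bond, and the drawing puts a positive formal charge on N8 and a negative one on C1. The ring atoms all stay in one chain; nothing leaves the molecule.

For somebody who wants to know whether such a ring opens, the question is plain: how high is the barrier for pulling C1 and N5 apart, and what does the open chain cost against the closed ring? A second question comes with any such number: how does it read when other levels are put on the same optimised structures?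

A word on conventions before any energy: what follows is electronic energy at B3LYP-D3(BJ)/def2-SVP in the gas phase wherever nothing else is named, with each barrier counted from the minimum at the reactant end of the path. For the cost of the open chain, the geometry's own level gives a reaction energy in electronic energy between the minima at the two ends of the path at B3LYP-D3(BJ)/def2-SVP in the gas phase that comes to 49.4 kcal/mol. Now the barrier at each level in turn: on the geometries optimised at B3LYP-D3(BJ)/def2-SVP, the saddle point's and those of the minima on both sides, the barrier in electronic energy above the minimum at the reactant end of the path in the gas phase comes to 53.1 kcal/mol at B3LYP-D3(BJ)/def2-SVP, 53.2 kcal/mol at B3LYP/def2-SVP and 57.1 kcal/mol at ωB97M-V/def2-TZVP. What does the dispersion term do to this saddle point? As for that, at B3LYP-D3(BJ)/def2-SVP, in electronic energy, the D3(BJ) dispersion term moves the barrier, counted from the minimum at the reactant end of the path, by 0.1 kcal/mol, which counts as about the same. With that term left out, the open chain comes with a reaction energy in electronic energy between the minima at the two ends of the path at B3LYP/def2-SVP//B3LYP-D3(BJ)/def2-SVP in the gas phase that comes to 48.5 kcal/mol. Next is the third level, with another functional and another basis set, where the calculation finds a reaction energy in electronic energy between the minima at the two ends of the path at ωB97M-V/def2-TZVP//B3LYP-D3(BJ)/def2-SVP in the gas phase that comes to 54.3 kcal/mol. For the barrier, going from B3LYP-D3(BJ)/def2-SVP to ωB97M-V/def2-TZVP//B3LYP-D3(BJ)/def2-SVP, in electronic energy in the gas phase, raises the barrier, counted from the minimum at the reactant end of the path, by 4.0 kcal/mol.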